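`O[CH:7]=[O:5].N[CH:6]=[O:1]`

Two bonds have to be made: C6-O5 forms and O1-C7 forms. No bond is broken outright. In the drawn structures C6-O1 drops to a single bond, and C7-O5 drops to a single bond as well.

Which molecules bring these atoms? The labelled reaction is `O[CH:7]=[O:5].N[CH:6]=[O:1]>>N[CH:6]1[O:5][CH:7](O)[O:1]1`. One reactant, `O[CH:7]=[O:5]`, holds C7 and O5 as its carbonyl group, with a hydroxyl group on C7. The other reactant, `N[CH:6]=[O:1]`, holds C6 and O1 as its carbonyl group, with an amino group on C6. Each carbonyl oxygen goes to the carbonyl carbon of the other molecule.

What does the product look like? It is `N[CH:6]1[O:5][CH:7](O)[O:1]1`, in which carbon and oxygen alternate around a ring, C6 keeps its amino group and C7 keeps its hydroxyl group.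

What shape does the saddle point have? The reacting atoms C6, O5, C7 and O1 form a ring of four atoms there.

Where were the geometries found, and how is the climb counted? In what comes next, energies are given in electronic energy at B3LYP-D3(BJ)/def2-SVP in the gas phase, unless something else is named, and a barrier is counted from the separated molecules. The saddle point and the minima on both sides were optimised at that level, and every other level is a single point on those geometries.

How high is the climb at the level of the geometries? The calculation gives a 38.0 kcal/mol barrier in electronic energy above the separated molecules at B3LYP-D3(BJ)/def2-SVP in the gas phase.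

What does the same basis set give once the level is changed? The calculation gives a 40.7 kcal/mol barrier in electronic energy above the separated molecules at B3LYP/def2-SVP//B3LYP-D3(BJ)/def2-SVP in the gas phase. As for the shift, going from B3LYP-D3(BJ)/def2-SVP to B3LYP/def2-SVP//B3LYP-D3(BJ)/def2-SVP, in electronic energy in the gas phase, raises the barrier, counted from the separated molecules, by 2.7 kcal/mol.

What comes out of the next level by name? The calculation gives a 37.4 kcal/mol barrier in electronic energy above the separated molecules at M06-2X/def2-TZVP//B3LYP-D3(BJ)/def2-SVP in the gas phase. Here going from B3LYP-D3(BJ)/def2-SVP to M06-2X/def2-TZVP//B3LYP-D3(BJ)/def2-SVP, in electronic energy in the gas phase, moves the barrier, counted from the separated molecules, by 0.6 kcal/mol, which counts as about the same.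

And the remaining level? The calculation gives a 37.0 kcal/mol barrier in electronic energy above the separated molecules at ωB97M-V/def2-TZVP//B3LYP-D3(BJ)/def2-SVP in the gas phase. Here going from B3LYP-D3(BJ)/def2-SVP to ωB97M-V/def2-TZVP//B3LYP-D3(BJ)/def2-SVP, in electronic energy in the gas phase, moves the barrier, counted from the separated molecules, by 1.0 kcal/mol, which counts as about the same.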